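`CNC(=O)/[C:8](=[CH:1]/[CH:7]=[CH2:5])[CH:2]=[CH2:9]`

One new bond has to be made in this step: C5-C9 forms between the two terminal methylene carbons of the triene `C=C/C=C(\C=C)C(=O)NC`, written with labels as `CNC(=O)/[C:8](=[CH:1]/[CH:7]=[CH2:5])[CH:2]=[CH2:9]`. No bond is broken outright. The drawn structures show the remaining changes along the chain of six reacting carbons. C5-C7 drops to a single bond, C1-C8 drops to a single bond, and C2-C9 drops to a single bond. In between, C7-C1 rises to a double bond and C8-C2 rises to a double bond. The product `CNC(=O)[C:8]1=[CH:2][CH2:9][CH2:5][CH:7]=[CH:1]1` is a six-membered carbocycle holding two double bonds, and the methylamide group stays on C8 throughout, untouched as drawn.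

The saddle point and the minima on both sides were optimised at B3LYP-D3(BJ)/def2-SVP in the gas phase. The other levels considered here enter as single points on those structures. For a case of this kind a review has to ask questions that the drawn structures leave open. How high is the climb to the ring closure? By how much does that figure differ when the energies are taken at another level? What does the change of basis set do to it, and what does the change to a different level altogether? As to the convention, what follows is electronic energy at B3LYP-D3(BJ)/def2-SVP in the gas phase wherever nothing else is named, with each barrier counted from the reactant at its lowest located minimum.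

The shifts come before the absolute values. With the basis set exchanged, going from B3LYP-D3(BJ)/def2-SVP to B3LYP-D3(BJ)/6-31G(d)//B3LYP-D3(BJ)/def2-SVP, in electronic energy in the gas phase, moves the barrier, counted from the reactant at its lowest located minimum, by 0.2 kcal/mol, which counts as about the same. For the remaining level, going from B3LYP-D3(BJ)/def2-SVP to PBE0-D3(BJ)/def2-TZVP//B3LYP-D3(BJ)/def2-SVP, in electronic energy in the gas phase, moves the barrier, counted from the reactant at its lowest located minimum, by 0.9 kcal/mol, which counts as about the same.

The absolute values stand in the same order of levels. For the closure of this triene, the barrier in electronic energy above the reactant at its lowest located minimum in the gas phase, always with the saddle point and the minima on both sides as optimised at B3LYP-D3(BJ)/def2-SVP, comes to 25.9 kcal/mol at B3LYP-D3(BJ)/def2-SVP, 26.1 kcal/mol at B3LYP-D3(BJ)/6-31G(d) and 25.0 kcal/mol at PBE0-D3(BJ)/def2-TZVP.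

What remains is the energy of the ring closure as a whole, from the open triene to the cyclic diene, again level by level. At the geometry's own level the calculation yields a reaction energy in electronic energy between the separate, relaxed molecules of the two sides at B3LYP-D3(BJ)/def2-SVP in the gas phase that comes to -19.1 kcal/mol. With the other basis set the result is a reaction energy in electronic energy between the separate, relaxed molecules of the two sides at B3LYP-D3(BJ)/6-31G(d)//B3LYP-D3(BJ)/def2-SVP in the gas phase that comes to -18.9 kcal/mol. The last of the three levels returns a reaction energy in electronic energy between the separate, relaxed molecules of the two sides at PBE0-D3(BJ)/def2-TZVP//B3LYP-D3(BJ)/def2-SVP in the gas phase that comes to -22.4 kcal/mol.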